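`C[C:6](=[O:8])/[C:5](O)=[C:3](/C)N`

One bond has to be made in this step: C3-O8 forms, and with it a ring closes. No bond of the drawn reactant is given up entirely. In the open-chain reactant `C[C:6](=[O:8])/[C:5](O)=[C:3](/C)N` the carbonyl oxygen O8 sits on C6, C6 is joined to the hydroxyl-bearing C5, and C5 is double-bonded to C3, the carbon that carries the amino group and a methyl group. In the product `C[C:6]1=[C:5](O)[C:3](C)(N)[O:8]1` the same four atoms make up an oxygen-containing ring. C6-O8 drops to a single bond, C5-C3 drops to a single bond, and C5-C6 rises to a double bond. At the saddle point the reacting atoms C3, C5, C6 and O8 form a ring of four atoms.

The saddle point and the minima on both sides of it were optimised at B3LYP-D3(BJ)/def2-SVP; every other level enters as a single point on those geometries. Two questions are open. How high is the barrier at each of the levels applied? How many kilocalories per mole does the number move when the level is exchanged while the geometries are kept?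

On conventions, energies are given in electronic energy at B3LYP-D3(BJ)/def2-SVP in the gas phase, unless something else is named, and a barrier is counted from the minimum at the reactant end of the path.

For the height of the saddle point, the calculation gives the following: on the geometries optimised at B3LYP-D3(BJ)/def2-SVP, the saddle point's and those of the minima on both sides, the barrier in electronic energy above the minimum at the reactant end of the path in the gas phase comes to 48.9 kcal/mol at B3LYP/def2-SVP, 48.7 kcal/mol at M06-2X/def2-TZVP, 46.1 kcal/mol at ωB97M-V/def2-TZVP and 48.8 kcal/mol at B3LYP-D3(BJ)/def2-SVP.

The reaction energies are a separate matter. At the geometry's own level the calculation gives a reaction energy of 36.2 kcal/mol in electronic energy between the minima at the two ends of the path at B3LYP-D3(BJ)/def2-SVP in the gas phase. With the dispersion term left off it gives a reaction energy of 35.5 kcal/mol in electronic energy between the minima at the two ends of the path at B3LYP/def2-SVP//B3LYP-D3(BJ)/def2-SVP in the gas phase. The next functional yields a reaction energy of 30.2 kcal/mol in electronic energy between the minima at the two ends of the path at M06-2X/def2-TZVP//B3LYP-D3(BJ)/def2-SVP in the gas phase. The third yields a reaction energy of 29.6 kcal/mol in electronic energy between the minima at the two ends of the path at ωB97M-V/def2-TZVP//B3LYP-D3(BJ)/def2-SVP in the gas phase.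

There remain the shifts of the barrier against the geometry's own level, taken in the same sequence. As for the dispersion correction, at B3LYP-D3(BJ)/def2-SVP, in electronic energy, the D3(BJ) dispersion term moves the barrier, counted from the minimum at the reactant end of the path, by 0.1 kcal/mol, which counts as about the same. According to the calculation, going from B3LYP-D3(BJ)/def2-SVP to M06-2X/def2-TZVP//B3LYP-D3(BJ)/def2-SVP, in electronic energy in the gas phase, moves the barrier, counted from the minimum at the reactant end of the path, by 0.1 kcal/mol, which counts as about the same. Finally, going from B3LYP-D3(BJ)/def2-SVP to ωB97M-V/def2-TZVP//B3LYP-D3(BJ)/def2-SVP, in electronic energy in the gas phase, lowers the barrier, counted from the minimum at the reactant end of the path, by 2.7 kcal/mol.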